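`CO/[CH:2]=[CH:1]/[CH2:5][B:9](Cl)Cl`

A: Start with the groups as drawn. C2 carries a methoxy group and a double bond to C1, while C5 carries the dichloroboryl group through B9. The step is `CO/[CH:2]=[CH:1]/[CH2:5][B:9](Cl)Cl>>CO[C@@H:2]([CH:1]=[CH2:5])[B:9](Cl)Cl`.

B: What has to change between the two sides?

A: B9-C2 forms and B9-C5 breaks. C5-C1 rises to a double bond, and C1-C2 drops to a single bond. On the right, C2 bears both the methoxy group and boron, and C5 is a methylene end.

B: How do we name the step?

A: The step drawn here, read from left to right, is a 1,3-borotropic shift of an allylboron compound.

B: What would one expect from the structures alone?

A: The forecaster reasoned that the empty orbital on boron could overlap with the pi system through C1 to C2. It expected a cyclic arrangement of B9, C5, C1 and C2, with boron roughly equidistant from C5 and C2.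

B: And the substituents?

A: The forecaster thought that the two chlorines would damp that empty orbital and make the shift more demanding. It argued that the methoxy group on C2 would partly offset this damping. The forecaster judged the height of the barrier from that balance.

B: What kind of path should come of that?

A: The forecaster concluded that there should be a single concerted passage through one cyclic transition state. It expected bond making and bond breaking to advance in step, and it expected the transition state near the midpoint of the path.

B: On what footing do we read the path?

A: Energies are given in electronic energy at B3LYP-D3(BJ)/def2-SVP in the gas phase, unless something else is named, and a barrier is counted from the minimum at the reactant end of the path. For the bonds, the bond orders are of Wiberg's kind, in the IAO basis.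

B: Which atoms do we watch?

A: Watch B9, C2 and C5: 24% into the stretch of the path in which the bonds change, the electronic energy at B3LYP-D3(BJ)/def2-SVP in the gas phase stands at 16.2 kcal/mol above the minimum at the reactant end of the path; B9-C2 is 2.27 Å long (bond order 0.20), B9-C5 is 1.57 Å long (0.93).

B: Where does the transition state lie?

A: The transition state lies at 62% of the stretch of the path in which the bonds change. Look again at B9: 62% into the stretch of the path in which the bonds change, the electronic energy at B3LYP-D3(BJ)/def2-SVP in the gas phase stands at 33.4 kcal/mol above the minimum at the reactant end of the path; B9-C2 is 1.71 Å long (bond order 0.69), B9-C5 is 1.98 Å long (0.48). B9-C2 is further along than B9-C5 at the transition state. The blind forecast that the transition state would be central does not hold: judged by how far the bond changes have come at the transition state, 62% on average (under 40% early, over 60% late), the transition state is late; the per cent of the stretch says where it lies on the way, which is another measure.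

B: Do the two bonds change together or one after the other?

A: The blind forecast that the two bonds would change together along the path has the numbers leaning against it: they put B9-C2 ahead of B9-C5, though not by enough on every measure for a firm call. As to the shape of the path, the forecast that the path would run in one stage holds: along the path the bonds change in one stage.

B: How high is the climb?

A: The calculation gives a barrier in electronic energy above the minimum at the reactant end of the path at ωB97M-V/def2-TZVP//B3LYP-D3(BJ)/def2-SVP in the gas phase that comes to 30.9 kcal/mol. Beside it stands a barrier in electronic energy above the minimum at the reactant end of the path at B3LYP-D3(BJ)/def2-SVP in the gas phase that comes to 33.4 kcal/mol. The blind forecast of 18.0 kcal/mol for the barrier in electronic energy above the minimum at the reactant end of the path at B3LYP-D3(BJ)/def2-SVP in the gas phase lies 15.4 kcal/mol under the calculated value.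

B: And towards the product end?

A: The point at 62% of the stretch of the path in which the bonds change is not the path's end: its energy stands 20.0 kcal/mol above the minimum at the product end of the path. The step has a reaction energy in electronic energy between the minima at the two ends of the path at B3LYP-D3(BJ)/def2-SVP in the gas phase that comes to 13.4 kcal/mol.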